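Start with the groups on the reacting atoms in `COC(=O)[C:4](C#N)=[N+:6]=[N-:8].C[C:1]#[C:5]CO>>COC(=O)[C@:4]1(C#N)[N:6]=[N:8][C:5](CO)=[C:1]1C`: C4, the carbon of the diazo unit, carries a methyl ester group and a cyano group, while the alkyne carbons C1 and C5 carry a methyl group and a hydroxymethyl group respectively.

The step drawn here, read from left to right, is a 1,3-dipolar cycloaddition of a diazo compound to an alkyne.

On the left of the arrow stand two separate molecules. In the diazo compound, C4 has three neighbours: the ester carbon, the cyano carbon and N6. It bears no hydrogen. N6 sits in the middle of the diazo unit with a formal positive charge, and the end nitrogen N8 has a formal negative charge. In the alkyne, C1 and C5 are joined by a triple bond, and neither bears hydrogen. The hydroxyl group stands on the methylene carbon attached to C5.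

Two bonds form. C4-C1 joins the diazo carbon to the alkyne carbon with the methyl group. N8-C5 joins the end nitrogen to the alkyne carbon with the hydroxymethyl group. C4-N6 drops to a single bond, and C1-C5 drops to a double bond. N6-N8 is drawn as a double bond on both sides of the arrow. The ester, cyano, methyl and hydroxymethyl groups take no part in any of these bond changes as drawn.

The product, `COC(=O)[C@:4]1(C#N)[N:6]=[N:8][C:5](CO)=[C:1]1C`, is one neutral molecule with a new five-membered ring made up of C4, N6, N8, C5 and C1, and the formal charges are gone. C4 now bears four different groups, which makes it a stereocentre, and it is drawn as a single configuration.

Counted from the separated molecules; in this class two molecules meet at the saddle point; all at B3LYP-D3(BJ)/def2-SVP, geometries and harmonic frequencies too, as ideal gases at 298.15 K and 1 atm each. A Gibbs free energy of activation adds to the electronic barrier the changes in zero-point energy, thermal enthalpy and, times minus the temperature, entropy. In electronic energy 14.7 kcal/mol, in free energy 29.6 kcal/mol: this reaction's correction comes to +14.9 kcal/mol. The entropy term alone comes to +14.5 kcal/mol: at the saddle point two molecules move as one unit, and free motion has turned into vibration. 227 reactions of the class are counted: their median correction is +12.8 kcal/mol, and four of five run from +11.6 kcal/mol to +14.4 kcal/mol; here it lies over that range. A margin of 1.6 kcal/mol around the electronic barrier plus 12.8 kcal/mol took in at least four in five of these reactions: keep it for a further reaction. For this reaction the sum is 27.5 kcal/mol, the computed barrier 29.6 kcal/mol: a gap of 2.1 kcal/mol, outside the margin.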